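Start with the drawn structures, class: `O=c1nc(O)ccn1[C@@H]1S[C@H](C[OH:5])C=C1F.Cn1cc[n+:6]([C:1](C)=O)c1.C[C:8](=O)[O-:3]>>C[C:1](=O)[O:5]C[C@@H]1C=C(F)[C@H](n2ccc(O)nc2=O)S1.C[C:8](=O)[OH:3].Cn1cc[n:6]c1`. The change drawn is an acyl transfer from an acyl imidazolium ion to an alcohol, with a carboxylate taking the proton.

What do you have on the left? The substrate has a five-membered ring holding sulfur, and its side chain ends in the hydroxyl group O5-H5. In the acetyl methylimidazolium, the acetyl carbon C1 is bonded to the ring nitrogen N6, which bears the formal positive charge. The acetate brings the negatively charged oxygen O3. On the right you find the acetyl ester of the substrate, acetic acid and neutral methylimidazole. Read across the arrow and you see that O5-C1 forms and H5-O3 forms, while C1-N6 breaks and O5-H5 breaks.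

What can structures alone tell you? The forecaster saw the structures, the bonds that change, the method and what was asked, and no number. The forecaster reasoned that C1 would be very electrophilic because of the positive charge on its nitrogen partner. It reasoned that N6 would be an excellent leaving group because its departure would restore a neutral ring. The forecaster reasoned that the barrier would stay above zero because the reactants would lie as a tightly bound ion pair. It reasoned that part of this binding would be given up as the acetate reoriented and C1 pyramidalised. The forecaster expected O5-C1 in the transition state to be clearly longer than a normal single bond, with strong base pull assisting the attack. It expected C1-N6 to be stretched moderately from its ground-state value because pyramidalisation would weaken it.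

Now turn to the calculation. A neural network potential named OrbMol v2 yielded coordinates and energies. The potential was fitted to ωB97M-V with def2-TZVPD. A small network taught on like steps at the potential's target DFT level adjusted the electronic energies and left the geometries unchanged. Energies are gas-phase electronic energy, counted from the minimum at the start of the path; at the start of the path the molecules form a single complex.

Take the energy of the whole step, class. You are looking at a -12.5 kcal/mol reaction energy between the path's two minima, with the products still together as one complex. And how high is the climb? Here you have an activation barrier of 6.2 kcal/mol. The blind guess of 9.0 kcal/mol for the barrier lies 2.8 kcal/mol over the calculated value. Just one starting arrangement and conformer of the partners was followed.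

Next, the geometry and the bonding. The Wiberg bond orders come from GFN2-xTB.

Where does the proton H5 stand? On the O5 side, the reactant shows O5-H5 at 1.01 Å in the path's first minimum, and the transition state shows O5-H5 of length 1.31 Å in the transition structure. On the O3 side, the transition state shows H5-O3 measuring 1.12 Å at the transition state, and the product shows H5-O3 of length 0.98 Å in the path's last minimum. The saddle point carries an O5-H5 bond order of 0.28 in the transition state beside an H5-O3 bond order of 0.55. Within the acetate, you find a C8-O3 bond order of 1.29.

What about the new bond to C1? The saddle point has an O5-C1 bond order of 0.28. The product gives you O5-C1 measuring 1.37 Å at the product end of the path, and the saddle point gives you O5-C1 measuring 2.02 Å at the transition state. The forecast of 1.80 Å for O5-C1 is 0.22 Å shorter than the calculated value.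

That leaves the bond to the ring nitrogen. The saddle point has a C1-N6 bond order of 0.86. The reactant shows a C1-N6 distance of 1.45 Å at the reactant end, and the saddle point shows a C1-N6 length of 1.50 Å at the transition state. The forecast of 1.60 Å for C1-N6 is 0.10 Å longer than the calculated value. The electronic energies include no zero-point energy, while a hydrogen moves in this step. The path ends with the imidazole off the carbon, and a shallow adduct in between cannot be ruled out at the reference level.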